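In `O=[N+]([O-])c1cccc(C[S:4][O:1][CH2:3][C:6]#[CH:9])c1>>O=[N+]([O-])c1cccc(C[S@:4]([CH:9]=[C:6]=[CH2:3])=[O:1])c1`, the bond C9-S4 forms and the bond C3-O1 breaks. The step drawn here, read from left to right, is a [2,3]-sigmatropic rearrangement of a propargylic sulfenate to an allenyl sulfoxide. The reactant carries a benzene ring with two substituents, a nitro group and, meta to it, a benzylic methylene group. That methylene carbon is bonded to S4. S4 bears two groups as drawn, the benzylic methylene and O1. O1 is bonded in turn to C3, a methylene carbon, and C3 is bonded to C6. C6 and C9 share a triple bond, and C9, the end of the chain, bears one hydrogen. Three atoms, O1, C3 and C6, stand between S4 and C9 in the reactant. The reacting atoms are these five, and at the saddle point they form a ring of five atoms. The nitro group and the benzene ring have no bond among those that change. Three further bonds change order: C6-C3 rises to a double bond, O1-S4 rises to a double bond, and C9-C6 drops from a triple bond to a double bond. New in the product is the allene made of C9, C6 and C3, with two hydrogens on C3 and one on C9, joined through the new C9-S4 bond to sulfur. S4 now bears the benzylic methylene, C9 and a doubly bonded O1, and it is drawn with one defined configuration. The geometries come from B3LYP-D3(BJ)/def2-SVP; the barriers, electronic energies in the gas phase, count from the reactant at its lowest located minimum. From M06-2X/def2-TZVP to ωB97M-V/def2-TZVP this step's barrier goes from 25.8 kcal/mol to 24.2 kcal/mol: by -1.6 kcal/mol. Of its class 66 steps are computed alike: for them that move has a median of -1.8 kcal/mol, and eight of ten lie between -2.5 kcal/mol and -1.5 kcal/mol: this step lies inside that span. For a next step of this class computed alike: add the class's median to the barrier at M06-2X/def2-TZVP and allow for 0.7 kcal/mol: in eight of ten or more of these steps the sum lay that near the barrier at ωB97M-V/def2-TZVP. For this step the sum is 24.0 kcal/mol and the barrier at ωB97M-V/def2-TZVP 24.2 kcal/mol: 0.2 kcal/mol apart, within the allowance; with nothing added the two barriers lie 1.6 kcal/mol apart; this step is one of the 66 steps counted.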